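The reactant `[O-:3][O+:4]=[C:6](COC(F)(F)F)[CH2:2]OC(F)(F)F` has a central carbon, C6, that bears a chain of two oxygens: O4, with a positive formal charge, and the end oxygen O3, with a negative one. C6 also bears two like side chains, each a methylene carbon with a trifluoromethoxy group. One of these methylene carbons is C2, and it carries the hydrogen H2 beside its ether oxygen. The step as drawn is `FC(F)(F)OC/[C:6](=[O+:4]/[O-:3])[CH2:2]OC(F)(F)F>>FC(F)(F)OC/[C:6]([O:4][OH:3])=[CH:2]/OC(F)(F)F`.

As drawn, from left to right, this step is a 1,4-shift of a hydrogen from the syn alkyl group of a carbonyl oxide to its end oxygen.

Comparing the two sides, H2-O3 forms and H2-C2 breaks. C2-C6 rises to a double bond, while C6-O4 drops to a single bond. The formal charges on O4 and O3 are absent from the product, which carries a hydroperoxide group on C6.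

The forecaster reasoned that the hydrogen would move within a well-organised cycle and that O3 would be primed to accept a proton. It expected the trifluoromethyl groups to weaken O3 slightly as a proton acceptor and to make H2 more willing to leave as a proton. The forecaster judged that these two effects would roughly cancel. The forecaster expected the ether oxygen on C2 to ease the formation of the new double bond, and it reasoned that the barrier should sit a little under that of a purely alkyl case. The same oxygen should stabilise the double bond of the product, so the reaction should run clearly downhill.

How high does the saddle point stand? For the energies that follow, unless something else is named, an energy here is an electronic energy at ωB97M-V/def2-TZVP on geometries from B3LYP-D3(BJ)/def2-SVP in the gas phase, and a barrier is counted from the reactant at its lowest located minimum. The calculation places the saddle point at a barrier of 25.6 kcal/mol in electronic energy above the reactant at its lowest located minimum at ωB97M-V/def2-TZVP//B3LYP-D3(BJ)/def2-SVP in the gas phase. The blind forecast of 16.0 kcal/mol for the barrier in electronic energy above the reactant at its lowest located minimum at ωB97M-V/def2-TZVP//B3LYP-D3(BJ)/def2-SVP in the gas phase came out 9.6 kcal/mol too low.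

The bare electronic energy is only the first kind of energy to consider. Zero-point energy is the vibrational energy that a molecule retains in its lowest vibrational state. With this term included, the step has a barrier of 23.0 kcal/mol in electronic energy with zero-point energy above the reactant at its lowest located minimum at ωB97M-V/def2-TZVP//B3LYP-D3(BJ)/def2-SVP in the gas phase. Enthalpy is the next kind, with a barrier of 22.7 kcal/mol in enthalpy above the reactant at its lowest located minimum at ωB97M-V/def2-TZVP//B3LYP-D3(BJ)/def2-SVP in the gas phase. Free energy then brings a barrier of 22.7 kcal/mol in free energy (harmonic, 1 atm) above the reactant at its lowest located minimum at ωB97M-V/def2-TZVP//B3LYP-D3(BJ)/def2-SVP in the gas phase. Going from electronic energy to free energy (harmonic, 1 atm) at B3LYP-D3(BJ)/def2-SVP in the gas phase lowers the barrier, counted from the reactant at its lowest located minimum, by 2.9 kcal/mol. Treating the low modes after Grimme yields a barrier of 22.9 kcal/mol in free energy (low modes after Grimme, 1 atm) above the reactant at its lowest located minimum at ωB97M-V/def2-TZVP//B3LYP-D3(BJ)/def2-SVP in the gas phase. Changing the standard state leaves the step with a barrier of 22.7 kcal/mol in free energy (harmonic, 1 M) above the reactant at its lowest located minimum at ωB97M-V/def2-TZVP//B3LYP-D3(BJ)/def2-SVP in the gas phase and with a barrier of 22.9 kcal/mol in free energy (low modes after Grimme, 1 M) above the reactant at its lowest located minimum at ωB97M-V/def2-TZVP//B3LYP-D3(BJ)/def2-SVP in the gas phase.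

The zero of the count is a choice as well. The path's own starting minimum gives a barrier of 21.0 kcal/mol in electronic energy above the minimum at the reactant end of the path at ωB97M-V/def2-TZVP//B3LYP-D3(BJ)/def2-SVP in the gas phase.

Where does the step lead? The step has a reaction energy in electronic energy between the minima at the two ends of the path at ωB97M-V/def2-TZVP//B3LYP-D3(BJ)/def2-SVP in the gas phase that comes to -24.6 kcal/mol. The path shows a reaction energy in electronic energy between the minima at the two ends of the path at B3LYP-D3(BJ)/def2-SVP in the gas phase that comes to -20.6 kcal/mol. The two sides show a reaction energy in electronic energy between the separate, relaxed molecules of the two sides at ωB97M-V/def2-TZVP//B3LYP-D3(BJ)/def2-SVP in the gas phase that comes to -20.0 kcal/mol. The blind forecast of -20.0 kcal/mol for the reaction energy in electronic energy between the separate, relaxed molecules of the two sides at ωB97M-V/def2-TZVP//B3LYP-D3(BJ)/def2-SVP in the gas phase came out exactly right, which counts as a hit.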